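`C[C@H:3](C(F)(F)F)[CH2:8][O:6][CH:4]=[O:1]>>C[C:3](C(F)(F)F)=[CH2:8].[O:6]=[CH:4][OH:1]`

`C[C@@H:3](c1ccc([N+](=O)[O-])cc1)[CH2:8][O:6][CH:4]=[O:1]>>C[C:3](c1ccc([N+](=O)[O-])cc1)=[CH2:8].[O:6]=[CH:4][OH:1]`

Each of the two reactions drawn here, read from left to right, is an ester pyrolysis (syn elimination of an acid from a carboxylic or carbonic ester).

What stays the same in the trifluoromethyl member and the 4-nitrophenyl member is the formate end of the ester and the short carbon chain that carries it. In each reactant, C4 is the formyl carbon, with its own hydrogen, a double bond to O1 and a single bond to O6. O6 leads to the methylene carbon C8, and C8 is joined to C3, which carries a methyl group and the hydrogen H3.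

The bond changes are also shared by both members. H3 passes from C3 to the carbonyl oxygen: H3-O1 forms and H3-C3 breaks. C8-O6 breaks as well, and that parts the ester into two molecules. C3-C8 rises to a double bond, O6-C4 rises to a double bond, and C4-O1 drops to a single bond. The reacting atoms form a ring of six atoms: H3, C3, C8, O6, C4 and O1.

The one group that differs sits directly on C3, a reacting atom, the carbon that gives up H3. In the trifluoromethyl member, that group is a carbon bearing three fluorines. In the 4-nitrophenyl member, it is a benzene ring joined to C3 through one ring carbon, with the nitro group on the ring carbon opposite.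

Each reaction gives formic acid, in which O6 is the carbonyl oxygen and O1 carries the former H3, and an alkene with a methylene end at C8. The other alkene carbon, C3, keeps the methyl group and the group that differs.

The energies at both levels rest on the geometries optimised at B3LYP-D3(BJ)/def2-SVP; both members' barriers are counted from the reactant at its lowest located minimum; all barriers here are electronic energies in the gas phase; a gap is called only where it is larger than 1.0 kcal/mol.

The trifluoromethyl member comes to a barrier of 48.5 kcal/mol at B3LYP-D3(BJ)/def2-SVP, the 4-nitrophenyl member to one of 45.9 kcal/mol; the gap is 2.6 kcal/mol, and the lower barrier is the 4-nitrophenyl member's.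

At ωB97M-V/def2-TZVP one finds a barrier of 52.5 kcal/mol for the trifluoromethyl member and of 51.0 kcal/mol for the 4-nitrophenyl member, a gap of 1.5 kcal/mol with the 4-nitrophenyl member as the lower.

Set against B3LYP-D3(BJ)/def2-SVP, ωB97M-V/def2-TZVP moves the trifluoromethyl member's barrier by +4.0 kcal/mol and the 4-nitrophenyl member's by +5.1 kcal/mol; the 4-nitrophenyl member's barrier less the trifluoromethyl member's makes a gap of -2.6 kcal/mol before the change and of -1.5 kcal/mol after, a move of 1.1 kcal/mol.

For the 202 pairs counted in this class, which 216 reactions make up, a barrier's move has a median size of 5.0 kcal/mol, a gap's move one of 0.6 kcal/mol, and eight of ten gaps move by no more than 1.2 kcal/mol; the order that is called at B3LYP-D3(BJ)/def2-SVP, in 144 pairs, stands at ωB97M-V/def2-TZVP in 130, is turned round in none and is too close to call in 14; the class's count takes in this pair too.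

If a further pair of this class is in question, the gap at ωB97M-V/def2-TZVP is usually found within 1.2 kcal/mol of the gap at B3LYP-D3(BJ)/def2-SVP; a single barrier is another matter: its median move, 5.0 kcal/mol, is at least twice the gap's, 0.6 kcal/mol; these numbers are on the change of level alone, not on how true either level is.

Worked on this pair: a move of 1.1 kcal/mol, within the allowance of 1.2 kcal/mol; the order of the two holds, with the 4-nitrophenyl member the lower at B3LYP-D3(BJ)/def2-SVP as at ωB97M-V/def2-TZVP.

How often such an estimate holds was counted on some computed cases of the class; for further cases it may hold less often.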